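`N#CC[N:6]=[N+:8]=[N-:7].CO/[CH:1]=[CH:9]\C`

Two bonds have to be made here, N6-C1 and N7-C9, and nothing has to be cut outright. The azide is `N#CC[N:6]=[N+:8]=[N-:7]`. N6 is the nitrogen that carries the cyanomethyl group, N8 is the middle nitrogen with the formal positive charge, and N7 is the terminal nitrogen with the formal negative charge. The alkene is `CO/[CH:1]=[CH:9]\C`, an enol ether. C1 carries the methoxy group and C9 carries the methyl group, and the two groups are drawn cis across the double bond.

The product is `CO[C@H:1]1[N:6](CC#N)[N:8]=[N:7][C@H:9]1C`. It holds a ring of five atoms, made up of C1, N6, N8, N7 and C9. The substituted nitrogen has ended up next to the carbon with the methoxy group, and the terminal nitrogen next to the carbon with the methyl group. In the drawing, C1-C9 drops to a single bond, and so does N6-N8. The two formal charges of the azide are gone in the product. At the transition state the reacting atoms form a ring of five atoms as well.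

That leaves the questions a chemist wants answered about such a ring closure. Where along the path does the top of the hill lie? How high is it? Do the two new bonds change side by side, or does one go in front of the other? The two ends of the alkene are different, and so are the two ends of the azide, and the drawing alone does not settle any of this.

To follow the bonds a yardstick is needed, and by bond order is meant the Wiberg bond order in the IAO basis. The energies need a convention too: the level is B3LYP-D3(BJ)/def2-SVP in the gas phase and the energies are given in electronic energy, unless something else is named; a barrier is counted from the complex of the two partners.

Start on the reactant side and look at the two gaps between nitrogen and carbon. In the calculation, at 27% of the stretch of the path in which the bonds change the electronic energy at B3LYP-D3(BJ)/def2-SVP in the gas phase is 16.3 kcal/mol above the complex of the two partners, with N6-C1 at 2.47 Å (bond order 0.13), N7-C9 at 2.16 Å (0.28). The two contacts can be read against each other there, in length and in bond order.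

Next to look for is the summit itself. According to the computed path, the transition state comes at 39% of the stretch of the path in which the bonds change. On the character of that summit, judged by how far the bond changes have come, the transition state is early.

How much energy does it take to get there? The climb comes out as a barrier in electronic energy above the complex of the two partners at B3LYP-D3(BJ)/def2-SVP in the gas phase that comes to 17.4 kcal/mol. A single-point energy on the same geometry gives a barrier in electronic energy above the complex of the two partners at ωB97M-V/def2-TZVP//B3LYP-D3(BJ)/def2-SVP in the gas phase that comes to 21.8 kcal/mol.

Now the question of sequence. For the two new bonds, along the path N6-C1 lags behind N7-C9. Each bond also has its own midpoint on the path: N7-C9 is half changed at 40% of the stretch of the path in which the bonds change, while N6-C1 is half changed at 67% of that stretch. Does the path hold an intermediate anywhere? On this the result is plain: the path runs in one stage.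

What remains is to look at the product end of the path and to check the same two distances again. There, at 97% of the stretch of the path in which the bonds change the electronic energy at B3LYP-D3(BJ)/def2-SVP in the gas phase is 9.0 kcal/mol below the complex of the two partners, with N6-C1 at 1.62 Å (bond order 0.85), N7-C9 at 1.48 Å (0.97).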